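The step `C[CH2:3][CH:8](C[C:6](O)=[O:7])[OH:5]>>C[CH2:3][C:6](O)(C[CH:8]=[O:5])[OH:7]` has to make C6-C3 and O7-H5 and to break C3-C8 and O5-H5: how high is its barrier in two kinds of calculation, where does this step stand among those of its class, and what is to be allowed for on a next step of the class? The steps of one class all share one pattern of changing bonds between the same elements; in this step a carbon-carbon bond forms, a hydrogen-oxygen bond forms, a carbon-carbon bond breaks, a hydrogen-oxygen bond breaks, a carbon-oxygen single bond becomes a double bond and a carbon-oxygen double bond becomes a single bond; the members are steps that start from one molecule, taken from two public data sets and computed anew. Of a structure only the changing bonds, and which of them have an atom in common, decide on membership; 10 non-hydrogen atoms is the largest member's size.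

The reactant is a hydroxy carboxylic acid with a chain of five carbons. C6 is the carboxyl carbon, with its double bond to O7 and a hydroxyl group of its own. C8 is the carbinol carbon: it bears the hydroxyl oxygen O5, which carries H5, as well as one hydrogen, the ethyl group and a methylene group that links it to C6. C3 is the methylene carbon of that ethyl group. C8-O5 rises to a double bond and C6-O7 drops to a single bond. At the saddle point the reacting atoms C3, C6, O7, H5, O5 and C8 form a ring of six atoms. The product is new at two carbons: C8 is an aldehyde carbon with O5 as its carbonyl oxygen, and C6 bears the ethyl group and two hydroxyl groups, one of them O7 with the former H5.

Barriers from the minimum at the reactant end of the path, in electronic energy, in the gas phase, on geometries optimised at B3LYP-D3(BJ)/def2-SVP. Between B3LYP/def2-SVP and B3LYP-D3(BJ)/def2-SVP this step's barrier moves by -1.6 kcal/mol: from 78.1 kcal/mol to 76.5 kcal/mol. The 178 steps of its class computed alike show -0.9 kcal/mol in the median for that change, eight of ten between -1.9 kcal/mol and 0.0 kcal/mol: this step lies inside that span. Here the allowance outweighs the class's median move, -0.9 kcal/mol; what carries over to a next step computed alike is the barrier at B3LYP/def2-SVP plus the class's median, with an allowance of 1.0 kcal/mol, as an estimate of the barrier at B3LYP-D3(BJ)/def2-SVP: eight of ten or more of the counted steps lay inside. Two distances for this step: 1.6 kcal/mol between its barriers at B3LYP/def2-SVP and at B3LYP-D3(BJ)/def2-SVP as they stand, 0.7 kcal/mol once the median is added (77.2 kcal/mol): the latter is within the allowance. The 178 steps counted include this step.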